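I start with what is drawn. One partner is `C[CH2:4][OH:3]`. C4 carries a methyl group, the hydrogen H4 and the hydroxyl oxygen O3, and O3 carries H3. The other partner is `[H]/[N:6]=[N:7]/N=C`. N6 is the end nitrogen and holds one hydrogen. N7 is double-bonded to N6 and is joined on its other side to a nitrogen that bears a methylene group.

Now the bookkeeping. The products are `C[CH:4]=[O:3]` and `C=N[NH:7][NH2:6]`. Two hydrogens change owner. C4-H4 breaks. H4-N7 forms. O3-H3 breaks. H3-N6 forms. C4-O3 rises to a double bond. N7-N6 drops to a single bond. I count the reacting atoms: H4, C4, O3, H3, N6, N7. That is a ring of six atoms at the transition state.

What would one expect from the structures alone? The forecaster reasoned that the hydroxyl hydrogen moves as a proton toward a lone pair on N6 and should cost little. It reasoned that the alpha hydrogen could leave carbon only once the oxygen had given up enough of its proton, so O3-H3 was expected to change ahead of C4-H4. The forecaster concluded that the saddle would be governed by the carbon-hydrogen cleavage and should therefore be late. It pictured a single saddle with a proton shift and then a hydride shift, which it would call two stages. For the height, the forecaster thought the easy hydroxyl transfer should take something off the usual cost of such a double transfer.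

Before I look at any bond I fix the terms: bond orders are Wiberg bond orders in the IAO basis and charges are IAO charges. For the energies, barriers are counted from the complex of the two partners; unless something else is named they are given in electronic energy, in the gas phase, at B3LYP-D3(BJ)/def2-SVP.

I walk the path. I go to the middle of the stretch and look at both hydrogens, each between its old and its new partner: at 50% of the stretch of the path in which the bonds change the electronic energy at B3LYP-D3(BJ)/def2-SVP in the gas phase is 32.8 kcal/mol above the complex of the two partners, with H4-N7 at 1.50 Å (bond order 0.30), H3-N6 at 1.18 Å (0.57), C4-H4 at 1.25 Å (0.61), O3-H3 at 1.32 Å (0.33).

Where is the top? The calculation gives this: the transition state comes at 52% of the stretch of the path in which the bonds change. On the position, the blind forecast that the transition state would be late does not hold: judged by how far the bond changes have come, the transition state is central.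

Next question: which hydrogen goes first? On the sequence, the forecast that O3-H3 would change before C4-H4 along the path has the numbers leaning in its favour: they put O3-H3 ahead, though not by enough on every measure for a firm call. At the top itself I can compare the two breaking bonds: O3-H3 is further along than C4-H4 at the transition state. On the shape of the path, the blind forecast that the path would run in two stages does not hold: along the path the bonds change in one stage.

Now I go to the product end and check where the two hydrogens stand and what the energy is there: at 99% of the stretch of the path in which the bonds change the electronic energy at B3LYP-D3(BJ)/def2-SVP in the gas phase is 8.7 kcal/mol above the complex of the two partners, with H4-N7 at 1.06 Å (bond order 0.84), H3-N6 at 1.03 Å (0.84), C4-H4 at 1.96 Å (0.05), O3-H3 at 1.74 Å (0.07).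

What remains is the height. For the climb the calculation gives a barrier of 32.9 kcal/mol in electronic energy above the complex of the two partners at B3LYP-D3(BJ)/def2-SVP in the gas phase. On the same geometry the calculation also gives a barrier of 42.9 kcal/mol in electronic energy above the complex of the two partners at ωB97M-V/def2-TZVP//B3LYP-D3(BJ)/def2-SVP in the gas phase. On the height, the blind forecast of 29.0 kcal/mol for the barrier in electronic energy above the complex of the two partners at B3LYP-D3(BJ)/def2-SVP in the gas phase came out 3.9 kcal/mol too low.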